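On the reactant side stand two molecules, `O=[C:4]=[O:7]` and `[H]/[N:3]=[C:8]1/[C:1](=C)[CH2:6]1`: carbon dioxide, and a three-membered carbon ring that carries an exocyclic imine on one ring carbon, an exocyclic methylene group on the next, and a ring methylene as its third member. The product `C=[c:1]1[o:7][c:4](=O)[nH:3][c:8]1=[CH2:6]` is a five-membered ring. N3-C4 forms, C1-O7 forms, and C1-C6 breaks.

In the calculation, where the path begins, the two partners lie side by side in one complex.

In e, and in the order reactant end of the path, transition state, product end, the labelled atoms bear these IAO charges, at B3LYP-D3(BJ)/def2-SVP: C4 0.68, 0.59, 0.58; O7 -0.36, -0.54, -0.31; C1 -0.02, 0.16, 0.19; C6 -0.33, -0.32, -0.36; C8 0.17, 0.17, 0.09; N3 -0.41, -0.31, -0.32.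

O7 is the oxygen of carbon dioxide that ends up inside the five-membered ring, between C4 and C1. The calculation finds that of the three places it is at the transition state that O7 is most negative: by 0.18 e against the reactant end of the path, by 0.23 e against the product end.

C1 is the ring carbon bearing the exocyclic methylene group, bonded to C6 and C8 in the three-membered ring. On this side of the path, among the labelled atoms C1 has become more positive by 0.18 e on the way to the transition state, more than any other.

Summed without regard to sign, the charge on the labelled atoms is larger at the transition state than at either end of the path.

Bond by bond, the Wiberg order (IAO basis, at B3LYP-D3(BJ)/def2-SVP) at the reactant end of the path, the transition state, the product end: N3-C4 0.03, 0.65, 1.11; C1-O7 0.00, 0.10, 1.01; C1-C6 0.96, 0.50, 0.01; C4-O7 1.91, 1.55, 0.98; C8-C6 0.95, 1.24, 1.77; N3-C8 1.90, 1.47, 1.09.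

N3 is the imine nitrogen, which keeps its hydrogen, and C4 is the carbon of carbon dioxide; the other new bond joins O7 to C1. In terms of progress, at the transition state N3-C4, which forms, has gone through 57% of its change in bond order, the most among the bonds that form or break, and C1-O7, which forms, through 10%, the least.

The Wiberg orders of an atom's own changing bonds, summed at the reactant end of the path, then at the transition state, then at the product end: O7 (C1-O7 and C4-O7): 1.91, 1.65, 1.99, with its lowest value at the transition state; C1 (C1-O7 and C1-C6): 0.96, 0.60, 1.02, with its lowest value at the transition state.

Of every 100 labelled atoms, in the steps computed for this set as this one was, that have two or more changing bonds and are more negative at the transition state than at either end of the path, the sum of these bonds' orders is lowest at the transition state, by 0.10 or more against both ends, in 95, neither lowest nor highest by that much in 5, and highest in 0; O7 is one of the 95 with the lowest sum at the transition state.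

The reacting atoms form a ring of six at the transition state, N3, C4, O7, C1, C6 and C8, and reaching it costs a barrier of 36.6 kcal/mol in electronic energy above the separated molecules at ωB97M-V/def2-TZVP//B3LYP-D3(BJ)/def2-SVP in the gas phase.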